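`O=[S@:8]1[CH2:4][C:1](c2c(F)c(F)c(F)c(F)c2F)=[CH:2][CH2:3][O:6]1`

Reading the drawing for my own later use: C1 carries a pentafluorophenyl ring, with fluorine on all five free positions of that ring, and has no hydrogen of its own. Next to C1 sits the methylene carbon C4, which is bonded to S8; the other methylene carbon, C3, is bonded to O6 and to C2. Besides O6, S8 carries a doubly bonded oxygen outside the ring. The step as drawn: `O=[S@:8]1[CH2:4][C:1](c2c(F)c(F)c(F)c(F)c2F)=[CH:2][CH2:3][O:6]1>>O=[S:8]=[O:6].Fc1c(F)c(F)c([C:1](=[CH2:4])[CH:2]=[CH2:3])c(F)c1F`. The step drawn here, read from left to right, is a retro-hetero-Diels-Alder loss of sulfur dioxide from a sultine to a diene. Left side, one molecule: the sultine, a six-membered ring made of S8, C4, C1, C2, C3 and O6, with a carbon-carbon double bond between C1 and C2 and one hydrogen on C2. Sulfur is drawn with a defined configuration there. Right side, two molecules. One is sulfur dioxide, whose two oxygens are O6 and the outer oxygen of the sultine, and which has no stereocentre at S8. The other is the diene, an open chain of four carbons in the order C4, C1, C2, C3, with the pentafluorophenyl ring on C1. Gone on the right are two bonds of the ring: C4-S8 breaks and C3-O6 breaks. O6 leaves C3 and departs with S8. The drawing joins no two atoms that were apart on the left; what is new lies along existing links. C4-C1 rises to a double bond, C2-C3 rises to a double bond, and O6-S8 rises to a double bond. C1-C2 drops to a single bond. Every atom on both sides is drawn without a formal charge. Only the level of the energy changes: the geometries are those of B3LYP-D3(BJ)/def2-SVP; each reaction energy is taken between the separate, relaxed molecules of the two sides; all energies are electronic energies in the gas phase. The reaction energy of this step is 16.1 kcal/mol at B3LYP-D3(BJ)/def2-SVP, 5.3 kcal/mol at B3LYP-D3(BJ)/def2-TZVP; that is a shift of -10.8 kcal/mol. For this class (326 counted steps), the median shift is -10.8 kcal/mol, with eight of ten between -11.6 kcal/mol and -10.1 kcal/mol; this step, one of those counted, lies inside that span. As to a further step of the class, the reaction energy at B3LYP-D3(BJ)/def2-TZVP is estimated as the one at B3LYP-D3(BJ)/def2-SVP less 10.8 kcal/mol, usually to within 0.8 kcal/mol, that span's farthest reach from its median; that margin is on the change of level alone. Worked on this step, 16.1 kcal/mol less 10.8 kcal/mol makes 5.3 kcal/mol: the value at B3LYP-D3(BJ)/def2-TZVP, to the tenth.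

How often such an estimate holds was counted on some computed cases of the class; for further cases it may hold less often.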